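Question: how high is the barrier of the step `CCC[S:4]CCC.C[C:9](=[O:8])[O:5][OH:1]>>CCC[S:4](CCC)=[O:1].C[C:9]([OH:8])=[O:5]`, and what does its transition state look like?

The forecaster could see the structures, the bonds that change, the level, the medium and the question, and it could see no number of the calculation. The step drawn here, read from left to right, is an oxidation of a sulfide or thiophene at sulfur by a peracid. The barrier is computed for the neutral sulfide and the neutral peracid in the gas phase, so it gives no rate, and this step alone does not show how a sulfide compares with its sulfoxide. In the drawing, partner A is `CCC[S:4]CCC`, which bears S4, and partner B is `C[C:9](=[O:8])[O:5][OH:1]`, which bears O1, O5, H1, O8 and C9. S4 carries two propyl chains. O1 carries H1 and is bonded to O5, and C9 bears a methyl group, O5 and the doubly bonded O8. Two bonds form, S4-O1 and H1-O8, and two break, O1-H1 and O1-O5. On the product side O5 is the doubly bonded oxygen of the acid, and O8 carries the former H1.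

The forecaster pictured S4 attacking O1 and displacing the carboxylate-like fragment. The forecaster reasoned that the two propyl groups should make S4 a good nucleophile. It reasoned that the peracid should be a good electrophile. The forecaster concluded that this pairing should fix the height of the barrier above the separated molecules. The forecaster expected a weak peroxide bond to be traded for a strong sulfur-oxygen bond, and it reasoned that the step should release much energy. The forecaster expected O1-O5 to be stretched beyond its resting length at the saddle point, but that bond should be unbroken there. S4-O1 should still be long at that point. H1 should have hardly moved by then, and O1-H1 should be only slightly stretched. The forecaster expected the transfer of H1 to O8 to come after the saddle point. The forecaster reasoned that the transition state would be early because the release of energy should pull the saddle toward the reactants and the proton should have hardly shifted.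

Now to the calculation. Unless the sentence names something else, read every energy as electronic energy at ωB97M-V/def2-TZVP on geometries from B3LYP-D3(BJ)/def2-SVP in the gas phase and every barrier as measured from the separated molecules. The first quantity asked for is the barrier. On the geometries optimised at B3LYP-D3(BJ)/def2-SVP, the saddle point's and those of the minima on both sides, the barrier in electronic energy above the separated molecules in the gas phase comes to 3.0 kcal/mol at B3LYP-D3(BJ)/def2-SVP, 6.6 kcal/mol at B3LYP/6-31G(d), 2.9 kcal/mol at B3LYP-D3(BJ)/6-31G(d), 6.9 kcal/mol at PBE0-D3(BJ)/def2-SVP and 14.0 kcal/mol at ωB97M-V/def2-TZVP. The blind forecast of 13.0 kcal/mol for the barrier in electronic energy above the separated molecules at ωB97M-V/def2-TZVP//B3LYP-D3(BJ)/def2-SVP in the gas phase turned out 1.0 kcal/mol too low, which counts as a hit.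

Where does the energy go on the way to the saddle point? The electronic distortion energy of partner A at B3LYP-D3(BJ)/def2-SVP in the gas phase, 1.7 kcal/mol, is smaller than that of partner B, 25.0 kcal/mol. The contact between the two partners brings an electronic interaction energy of -23.6 kcal/mol between the two distorted partners at the transition state at B3LYP-D3(BJ)/def2-SVP in the gas phase. Which pair of frontier orbitals lies closer? Partner A contributes the HOMO of partner A at -5.8 eV at B3LYP-D3(BJ)/def2-SVP, and partner B contributes the LUMO of partner B at -0.4 eV at B3LYP-D3(BJ)/def2-SVP. The gap from the HOMO of partner A to the LUMO of partner B at B3LYP-D3(BJ)/def2-SVP, 5.4 eV, is smaller than the gap from the HOMO of partner B to the LUMO of partner A at B3LYP-D3(BJ)/def2-SVP, 8.8 eV.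

The second part of the question concerns the geometry, and the peroxide bond is the place to start. The optimised structures have O1-O5 measuring 1.43 Å at the reactant end of the path and O1-O5 measuring 1.82 Å at the transition state. The forecast of 1.85 Å for O1-O5 turned out 0.03 Å too long, which counts as a hit. The bond from O1 to its hydrogen comes next, with O1-H1 measuring 1.00 Å at the reactant end of the path and O1-H1 measuring 1.00 Å at the transition state. The forecast of 1.01 Å for O1-H1 turned out 0.01 Å too long, which counts as a hit. The new bond to sulfur shows S4-O1 measuring 2.17 Å and ends with S4-O1 measuring 1.54 Å at the product end of the path. The new bond to O8 shows H1-O8 measuring 1.69 Å at the transition state and ends with H1-O8 measuring 1.02 Å at the product end of the path.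

How does the electronic structure look at this point? The charges are IAO charges and the bond orders are of Wiberg's kind, in the IAO basis, at B3LYP-D3(BJ)/def2-SVP. The two new bonds carry an S4-O1 bond order of 0.43 at the transition state and an H1-O8 bond order of 0.13. The two bonds on their way out keep an O1-H1 bond order of 0.73 and an O1-O5 bond order of 0.52. On sulfur the calculation has 0.07 e on S4 at the reactant end of the path and 0.37 e on S4 at the transition state. The oxygen that departs with the acid has -0.16 e on O5 at the reactant end of the path and -0.34 e on O5 at the transition state.

What remains is the course of the path and the position of the saddle point on it. The path has a single stage, and along the path O1-O5 changes before O1-H1. O1-O5 stands at 47% of its change in bond order at the transition state, and S4-O1 stands at 37% of its change in bond order. H1-O8 stands at 14% of its change in bond order, and O1-H1 stands at 4% of its change in bond order. The four forming and breaking bonds have made 25% of their change in bond order on average. The blind forecast that the transition state would be early holds: this is an early transition state.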